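For the step `CC(=O)[N-:5][N+:7](C)=[CH2:8].C[C:9](C)=[CH2:3]>>CC(=O)[N:5]1[N:7](C)[CH2:8][C:9](C)(C)[CH2:3]1`, which bonds change, what sits at the reacting atoms, and where does the step stand in its class? Two bonds have to be made, C8-C9 and N5-C3, and two drawn double bonds give up their second bond: C8-N7 drops to a single bond, and C9-C3 drops to a single bond. As drawn, from left to right, this step is a 1,3-dipolar cycloaddition of an azomethine imine to an alkene. The azomethine imine `[CH2:8]=[N+:7](C)[N-:5]C(C)=O` presents a chain of three atoms: N5 bears the negative formal charge and the acetyl group, N7 bears the positive formal charge and a methyl group, and C8 is a methylene end double-bonded to N7. The alkene `[CH2:3]=[C:9](C)C` has a methylene end, C3, double-bonded to C9, and C9 bears two methyl groups. The product `CC(=O)[N:5]1[CH2:3][C:9](C)(C)[CH2:8][N:7]1C` is a neutral molecule with a saturated five-membered ring of two nitrogens and three carbons. The formal charges of N5 and N7 are gone on the product side. C8 now joins N7 to C9, and C3 joins N5 to C9. C9 has four carbon neighbours: C8, C3 and the two methyl carbons. Each reaction energy is taken between the separate, relaxed molecules of the two sides; both levels are run on one set of geometries, from B3LYP-D3(BJ)/def2-SVP; all energies are electronic energies in the gas phase. This step's reaction energy is -32.6 kcal/mol at B3LYP/def2-SVP and -41.4 kcal/mol at B3LYP-D3(BJ)/def2-SVP: the reaction energy shifts by -8.8 kcal/mol. Within the class, over 238 counted steps, the median shift is -8.8 kcal/mol, with eight of ten between -10.7 kcal/mol and -7.3 kcal/mol; among those counted, this step lies inside that span. For a further step of this class, take 8.8 kcal/mol off the value at B3LYP/def2-SVP, and the result estimates its reaction energy at B3LYP-D3(BJ)/def2-SVP, give or take 1.9 kcal/mol, that span's farthest reach from its median; that margin is on the change of level alone. On this step -32.6 kcal/mol less 8.8 kcal/mol gives -41.4 kcal/mol, which is the value computed at B3LYP-D3(BJ)/def2-SVP to the tenth.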